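`C[C:5]1=[C:7](F)[CH2:2][S:4](=O)(=O)[CH2:3]1>>C[C:5]([C:7](F)=[CH2:2])=[CH2:3].O=[S:4]=O`

`C[C:5]1=[C:7](c2ccc(C#N)cc2)[CH2:2][S:4](=O)(=O)[CH2:3]1>>C[C:5]([C:7](c1ccc(C#N)cc1)=[CH2:2])=[CH2:3].O=[S:4]=O`

The pair shown is made of two reactions of a single class: from left to right as drawn, a cheletropic loss of sulfur dioxide from a 3-sulfolene to a diene each time.

What stays the same in the fluoro member and the 4-cyanophenyl member is the core of the left-hand side: one molecule built on a five-membered ring, with sulfur as one ring atom and carbon as the other four. S4 carries two oxygens and is bonded to C2 and C3. C2 is bonded to C7, C3 is bonded to C5, and C7 and C5 share the double bond of the ring. A methyl group stands on C5. The right-hand side of each member is two separate molecules: sulfur dioxide, which holds S4 and its two oxygens, and an open-chain diene with C2, C7, C5 and C3 in a row. Two bonds break in each reaction, C2-S4 and C3-S4, and the ring is gone. C2-C7 rises to a double bond, C5-C3 rises to a double bond, and C7-C5 drops to a single bond. C2 and C3 are the methylene ends of the diene.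

The one group that is changed stands on C7, on both sides: a fluorine atom in the fluoro member, a 4-cyanophenyl group in the 4-cyanophenyl member. C7 is itself an atom whose bonds change, and it stands next to C2, which loses its bond to S4. In the 4-cyanophenyl member, C7 is bonded to a carbon of a benzene ring, and the cyano group stands para to that link.

Two reaction energies within 1.0 kcal/mol of each other are too close to call; otherwise the more negative one is named as the lower; reactants and products keep their gas-phase structures, and the solvent model is applied to these in a single-point calculation; neither the kind of energy nor the level changes: each number is an electronic reaction energy at B3LYP-D3(BJ)/def2-SVP; for both members the reaction energy is taken between the separate, relaxed molecules of the two sides, right-hand side less left-hand side.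

The reaction energies in the gas phase are 5.1 kcal/mol (the fluoro member) and 9.5 kcal/mol (the 4-cyanophenyl member); the difference comes to 4.4 kcal/mol, and the lower value belongs to the fluoro member.

The fluoro member has a reaction energy of 8.2 kcal/mol in a conductor-like polarizable continuum model of acetonitrile, the 4-cyanophenyl member one of 14.3 kcal/mol; the difference comes to 6.1 kcal/mol, and the lower value belongs to the fluoro member.

The difference, the 4-cyanophenyl member's reaction energy less the fluoro member's, is itself a reaction energy: that of a formal exchange, the 4-cyanophenyl member's reaction run forwards and the fluoro member's run backwards.

The fluoro member's reaction energy shifts by +3.1 kcal/mol between the gas phase and the conductor-like model of acetonitrile; the 4-cyanophenyl member's shifts by +4.8 kcal/mol: the difference goes from +4.4 kcal/mol to +6.1 kcal/mol, a change of 1.7 kcal/mol.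

In this class, where 365 pairs of 285 reactions are counted, this change of medium shifts a reaction energy by 3.2 kcal/mol and the difference within a pair by 0.5 kcal/mol, median sizes; in eight pairs out of ten the difference changes by at most 0.9 kcal/mol; a lower member is named in the gas phase in 269 pairs; in the conductor-like model of acetonitrile that member stays lower in 258, gives way in none, and the call is too close in 11; this pair was itself counted.

For a pair of the class that was not counted, carry the difference in the gas phase over unchanged; eight times out of ten the difference in the conductor-like model of acetonitrile lies within 0.9 kcal/mol of that; the lower member stays the lower in 258 of 269 pairs that can be ranked; one reaction energy alone shifts by 3.2 kcal/mol in the median, at least double the 0.5 kcal/mol of a difference; agreement between the two settings is counted; the accuracy of the continuum model is a separate matter.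

Carried over unchanged, this pair's difference would be off by 1.7 kcal/mol, outside the 0.9 kcal/mol allowed; in the gas phase as in the conductor-like model of acetonitrile, the lower reaction energy belongs to the fluoro member.

How often such an estimate holds was counted on some computed cases of the class; for further cases it may hold less often.

On the same geometries the more reliable ωB97M-V/def2-TZVP gives gas-phase reaction energies of +15.1 kcal/mol for the fluoro member and +18.4 kcal/mol for the 4-cyanophenyl member.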